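Look at the two rings in front of you, `CC(C)[C:4]1=[C:6](Cl)[C:3](=[O:1])[C:9](=[O:5])[O:10]1` and `[O:5]=[C:9]1[O:10][C:4](C(F)F)=[C:6](Cl)[C:3]1=[O:1]`. Each is a five-membered ring. C9 and C3 each bear a carbonyl oxygen, C6 bears chlorine, and C4 bears the group that varies: isopropyl in one member, difluoromethyl in the other. What has to happen? O10-C9 breaks and C9-C3 breaks, so C9 leaves with O5 as carbon monoxide, C3 ends up as a ketene carbon and C4 as a ketone carbon. Where does the change sit? The group stands on C4, an atom that keeps all its neighbours and is bonded to O10, one end of a breaking bond.

The forecaster reasoned that O10 would give up its bond to C9 and push a lone pair into a new double bond with C4. It expected C4 to pass through a state with partial positive character. It reasoned that isopropyl would feed density into C4 and keep O10 rich enough to expel carbon monoxide. It reasoned that difluoromethyl would drain density from C4 and O10. The forecaster expected the isopropyl member to have the lower barrier, and it guessed a figure for the gap.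

Now the barriers. What follows is electronic energy at ωB97M-V/def2-TZVP on geometries from B3LYP-D3(BJ)/def2-SVP in the gas phase wherever nothing else is named, with each barrier counted from the reactant at its lowest located minimum. The blind forecast that the isopropyl member would have the lower barrier does not hold: the barrier in electronic energy above the reactant at its lowest located minimum at ωB97M-V/def2-TZVP//B3LYP-D3(BJ)/def2-SVP in the gas phase for the difluoromethyl member, 28.7 kcal/mol, is lower than that for the isopropyl member, 31.0 kcal/mol. The blind forecast of 2.5 kcal/mol for the gap by which the isopropyl member would lie below the other, both barriers taken in electronic energy above the reactant at its lowest located minimum at ωB97M-V/def2-TZVP//B3LYP-D3(BJ)/def2-SVP in the gas phase, came out 4.8 kcal/mol too large. How do the two members stand, then? The barrier in electronic energy above the reactant at its lowest located minimum at ωB97M-V/def2-TZVP//B3LYP-D3(BJ)/def2-SVP in the gas phase of the difluoromethyl member lies 2.3 kcal/mol below that of the isopropyl member.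

Now open each transition state. Bond orders are Wiberg bond orders in the IAO basis, at B3LYP-D3(BJ)/def2-SVP. Start at O10-C9, the breaking bond at the atom bonded to C4. The two members are about the same in the mean share of their change in bond order that the two breaking bonds have made and the share of its change in bond order that O10-C9 has made, all at the transition state. Now take C9-C3, the other breaking bond. The share of its change in bond order that C9-C3 has made at the transition state of the isopropyl member, 66%, is larger than that at the transition state of the difluoromethyl member, 59%. Within the difluoromethyl member, O10-C9 is further along than C9-C3 at the transition state of the difluoromethyl member. How evenly do the bonds change? Here you have a synchronicity of 0.90 at the transition state of the isopropyl member and a synchronicity of 0.85 at the transition state of the difluoromethyl member. Where on the path does the saddle point sit? The transition state is late in both members. And where does the step end? The reaction energy in electronic energy between the separate, relaxed molecules of the two sides at ωB97M-V/def2-TZVP//B3LYP-D3(BJ)/def2-SVP in the gas phase for the isopropyl member, 19.0 kcal/mol, is higher than that for the difluoromethyl member, 14.2 kcal/mol. Take one last look at the level behind the geometries, where the barrier in electronic energy above the reactant at its lowest located minimum at B3LYP-D3(BJ)/def2-SVP in the gas phase for the difluoromethyl member, 28.6 kcal/mol, is lower than that for the isopropyl member, 30.7 kcal/mol.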